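Which groups sit on or next to the reacting atoms? The step as drawn is `C[Se@:9](=[O:2])[C@:4](C)(c1ccccc1)[CH3:1]>>C[Se:9][OH:2].C[C:4](c1ccccc1)=[CH2:1]`. The step drawn here, read from left to right, is a selenoxide syn elimination.

What does the reactant carry at selenium? The reactant is one molecule, `C[Se@](=O)C(C)(C)c1ccccc1`, built around the selenium atom Se9. Se9 bears a methyl group, the oxygen O2 on a double bond, and the carbon C4. The selenium is drawn as a stereocentre.

What sits on the carbon next to selenium? C4 carries no hydrogen. Its four neighbours are Se9, a methyl group, a phenyl ring and C1. C1 is itself a second methyl group on C4, and one of its three hydrogens, the one that moves, is called H1 here.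

How are the oxygen and that hydrogen connected on the left? O2 and H1 share no bond there. The chain between them, as drawn, runs from O2 through Se9, C4 and C1 to H1.

Which bonds change? H1-O2 forms, and it is the one new single bond of the step. H1-C1 breaks. C4-Se9 breaks. C1-C4 rises to a double bond. The oxygen stays on the selenium, drawn with a double bond on the left and a single bond on the right.

What is new on the right? Two molecules stand there. In `C[Se:9][OH:2]`, O2 now bears the former H1 as a hydroxyl group on Se9. In `[CH2:1]=[C:4](C)c1ccccc1`, an alkene, C1 is a methylene end, and C4 bears the methyl group and the phenyl ring.

The geometries come from B3LYP-D3(BJ)/def2-SVP; the barriers, electronic energies in the gas phase, count from the reactant at its lowest located minimum. The barrier of this step: 15.1 kcal/mol at B3LYP-D3(BJ)/def2-SVP; 25.0 kcal/mol at ωB97M-V/def2-TZVP; the move, +9.9 kcal/mol. For that change the class's median is +7.7 kcal/mol over 62 steps computed alike; eight of ten lie between +6.2 kcal/mol and +9.2 kcal/mol; this step lies over the upper end of that span. In eight of ten or more of these steps the class's median, added to the barrier at B3LYP-D3(BJ)/def2-SVP, gave the barrier at ωB97M-V/def2-TZVP to within 1.5 kcal/mol: on a next step of the class computed alike allow for that much. For this step the sum is 22.8 kcal/mol and the barrier at ωB97M-V/def2-TZVP 25.0 kcal/mol: 2.2 kcal/mol apart, outside the allowance; taken as it is, the barrier at B3LYP-D3(BJ)/def2-SVP misses that at ωB97M-V/def2-TZVP by 9.9 kcal/mol; this step is itself among the 62 steps counted.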